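`C[N+:8]([B-:3](F)(F)[CH2:6][C:2](c1cccc(Cl)c1)=[CH2:1])=[CH2:7]`

Let us start at the board with what sits on each reacting atom. Boron B3 carries two fluorines, the methylene carbon C6 and the nitrogen N8, and it bears the formal negative charge. N8 carries a methyl group and the formal positive charge, and it is double-bonded to the methylene end C7. C6 is joined to C2. C2 bears a chlorophenyl ring, with the chlorine meta to the point of attachment, and it is double-bonded to the other methylene end, C1.

Here is the step as we draw it: `C[N+:8]([B-:3](F)(F)[CH2:6][C:2](c1cccc(Cl)c1)=[CH2:1])=[CH2:7]>>C[N:8]([B:3](F)F)[CH2:7][CH2:1][C:2](c1cccc(Cl)c1)=[CH2:6]`.

The step drawn here, read from left to right, is a transfer of the allyl group from boron to the imine carbon within the adduct of an allylborane with an imine, over a ring of six, giving an aminoborane.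

Reading the two sides against each other, we see that C1-C7 forms and C6-B3 breaks. C1-C2 drops to a single bond, C2-C6 rises to a double bond, and N8-C7 drops to a single bond. In the drawn product, both formal charges are gone. The reacting atoms are C1, C2, C6, B3, N8 and C7, and in the calculation the saddle point has them in a ring of six atoms, in a boat.

So how high does this saddle point lie? From which minimum do we count it? And how far does the number move if we keep the geometries and change the level?

We need a convention before any energy: unless something else is named, an energy here is an electronic energy at ωB97M-V/def2-TZVP on geometries from B3LYP-D3(BJ)/def2-SVP in the gas phase and a barrier is counted from the reactant at its lowest located minimum. On that footing, the step has a barrier of 17.3 kcal/mol at ωB97M-V/def2-TZVP//B3LYP-D3(BJ)/def2-SVP in the gas phase, in electronic energy, above the reactant at its lowest located minimum.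

Now the starting point of the count. The path itself begins at a minimum of its own at the reactant end, and that gives us a second place to count from. Counted from there, the saddle point has a barrier of 15.5 kcal/mol at ωB97M-V/def2-TZVP//B3LYP-D3(BJ)/def2-SVP in the gas phase, in electronic energy, above the minimum at the reactant end of the path.

Next we leave the geometries alone and change only the level. With the saddle point and the minima on both sides kept as optimised at B3LYP-D3(BJ)/def2-SVP, the barrier in electronic energy above the reactant at its lowest located minimum in the gas phase comes to 12.5 kcal/mol at B3LYP-D3(BJ)/def2-SVP, 13.9 kcal/mol at B3LYP-D3(BJ)/def2-TZVP, 15.5 kcal/mol at ωB97X-D/def2-SVP and 17.3 kcal/mol at ωB97M-V/def2-TZVP.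

We take the level of the geometries as our reference. With the functional kept, in electronic energy in the gas phase, the change from B3LYP-D3(BJ)/def2-SVP to B3LYP-D3(BJ)/def2-TZVP//B3LYP-D3(BJ)/def2-SVP raises the barrier, counted from the reactant at its lowest located minimum, by 1.4 kcal/mol. With the basis set kept, in electronic energy in the gas phase, the change from B3LYP-D3(BJ)/def2-SVP to ωB97X-D/def2-SVP//B3LYP-D3(BJ)/def2-SVP raises the barrier, counted from the reactant at its lowest located minimum, by 3.0 kcal/mol.

Where does the step lead? The path shows a -26.1 kcal/mol reaction energy at B3LYP-D3(BJ)/def2-SVP in the gas phase, in electronic energy, between the minima at the two ends of the path. It also shows a -25.9 kcal/mol reaction energy at ωB97M-V/def2-TZVP//B3LYP-D3(BJ)/def2-SVP in the gas phase, in electronic energy, between the minima at the two ends of the path.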